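Let's take this case from the drawings, and you start with what sits on the reacting atoms. Here is the phenylsulfonyl member: `O=S(=O)(c1ccccc1)[N:4]=[N+:7]=[N-:2].C[C:5]#[CH:6]>>C[c:5]1[n:4](S(=O)(=O)c2ccccc2)[n:7][n:2][cH:6]1`. The other member brings this partner instead: `Fc1ccc([N:4]=[N+:7]=[N-:2])cc1`. The alkyne `C[C:5]#[CH:6]` is common to both.

What can you read off? Two bonds form, N4-C5 and N2-C6. The product carries a ring of five atoms. C5 bears the methyl group and C6 bears a hydrogen, and N2 carries no group at all. And what has been changed? One group, the one on N4. In the phenylsulfonyl member N4 is bonded to sulfur, which carries two oxygens and a benzene ring. In the 4-fluorophenyl member N4 is bonded directly to a ring carbon, and the fluorine stands opposite that carbon on the ring. N4 gets a new bond in this reaction. The change therefore sits right on a reacting atom, and not merely next to one.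

That leaves you two open questions. What does the change do to the barrier? And what does each transition state look like?

For the energies, unless something else is named, barriers are counted from the separated molecules and given in electronic energy, in the gas phase, at ωB97M-V/def2-TZVP//B3LYP-D3(BJ)/def2-SVP. Going from the 4-fluorophenyl member to the phenylsulfonyl member lowers the barrier in electronic energy above the separated molecules at ωB97M-V/def2-TZVP//B3LYP-D3(BJ)/def2-SVP in the gas phase by 1.1 kcal/mol, from 20.3 kcal/mol to 19.2 kcal/mol.

Now the transition states, where the charges are IAO charges and the bond orders are of Wiberg's kind, in the IAO basis, at B3LYP-D3(BJ)/def2-SVP. Where on the path do they stand? The transition state is early in both members. How far have the new bonds come, N4-C5 at the nitrogen with the changed group and N2-C6 at the other end of the chain? The two members are about the same in the share of its change in bond order that N4-C5 has made, the share of its change in bond order that N2-C6 has made and the charge on C6, all at the transition state.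

Turn now to what differs, and start with the atom that bears the group: the charge on N4 at the transition state of the 4-fluorophenyl member, -0.20 e, is more positive than that at the transition state of the phenylsulfonyl member, -0.48 e. What about N2, at the other end of the chain? The charge on N2 at the transition state of the 4-fluorophenyl member, -0.14 e, is more negative than that at the transition state of the phenylsulfonyl member, -0.10 e. And C5, the carbon bonding to N4? The charge on C5 at the transition state of the 4-fluorophenyl member, 0.02 e, is more negative than that at the transition state of the phenylsulfonyl member, 0.05 e.

Where does each reaction end? The reaction energy in electronic energy between the separate, relaxed molecules of the two sides at ωB97M-V/def2-TZVP//B3LYP-D3(BJ)/def2-SVP in the gas phase for the 4-fluorophenyl member, -70.7 kcal/mol, is lower than that for the phenylsulfonyl member, -65.0 kcal/mol.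

Finally, look back at the barriers: the barrier in electronic energy above the separated molecules at B3LYP-D3(BJ)/def2-SVP in the gas phase for the phenylsulfonyl member, 12.7 kcal/mol, is lower than that for the 4-fluorophenyl member, 14.3 kcal/mol.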